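Start with what you can read off the drawings. Both reactions use the same three-nitrogen partner, `C/[N:9]=[N+:8](\C)[N-:3]C(=O)C(F)(F)F`: N3 carries the trifluoroacetyl group, and N8 and N9 each carry a methyl group. The alkene is what differs. In the cyanomethyl member it is `C[C:5](CC#N)=[CH2:1]`, and in the methoxy member it is `CO[C:5](C)=[CH2:1]`. C1 is a methylene end in both, and C5 bears a methyl group in both. The one change sits directly on C5, an atom that gains a bond: there you find either the oxygen of the methoxy group or the methylene carbon that links the cyano group.

What has to happen in the step? Two new bonds form, N9-C5 and N3-C1, and they close the ring you see in `C[N:8]1[N:3](C(=O)C(F)(F)F)[CH2:1][C@@:5](C)(CC#N)[N:9]1C`. N9-N8 drops to a single bond, and C5-C1 drops to a single bond.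

That leaves you with three open questions. What does the swap on C5 do to the barrier? How does N9-C5, the new bond at the changed atom, stand against N3-C1 at each transition state? And where does each step end?

A word on the energies: what follows is electronic energy at ωB97M-V/def2-TZVP on geometries from B3LYP-D3(BJ)/def2-SVP in the gas phase wherever nothing else is named, with each barrier counted from the separated molecules. Each member's transition state is the endo one; the exo paths are not compared here. Endo and exo go by the alkene's methyl group here, and not by the group that is varied. Now take the barrier. From the methoxy member to the cyanomethyl member the barrier in electronic energy above the separated molecules at ωB97M-V/def2-TZVP//B3LYP-D3(BJ)/def2-SVP in the gas phase goes down by 4.4 kcal/mol, from 17.8 kcal/mol to 13.4 kcal/mol.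

Next come the transition states, and a note on how you read them: the bond orders are of Wiberg's kind, in the IAO basis, at B3LYP-D3(BJ)/def2-SVP. Take the methoxy member and set N9-C5 beside N3-C1. At the transition state of the methoxy member, N3-C1 and N9-C5 are about equally far along. And with the cyanomethyl group on C5? At the transition state of the cyanomethyl member, N3-C1 and N9-C5 are about equally far along.

Now set the two members side by side. How do their bond changes compare? The two members are about the same in the mean share of their change in bond order that the two forming bonds have made, the share of its change in bond order that N9-C5 has made, the share of its change in bond order that N3-C1 has made and the synchronicity, all at the transition state.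

Where does each step end? With the ring closed in both members, the reaction energy in electronic energy between the separate, relaxed molecules of the two sides at ωB97M-V/def2-TZVP//B3LYP-D3(BJ)/def2-SVP in the gas phase for the methoxy member, -39.3 kcal/mol, is higher than that for the cyanomethyl member, -42.0 kcal/mol.

Finally, turn to the method behind the geometries, where the barrier in electronic energy above the separated molecules at B3LYP-D3(BJ)/def2-SVP in the gas phase for the cyanomethyl member, 4.2 kcal/mol, is lower than that for the methoxy member, 7.8 kcal/mol.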